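Two bonds have to be made and one broken in `CO[C:2]#[CH:7].C[S:1][OH:4]>>CO/[CH:2]=[CH:7]/[S@:1](C)=[O:4]`: H4 passes from O4 to C2, where O4-H4 breaks and C2-H4 forms, and S1 attaches to the terminal carbon C7, where C7-S1 forms. The alkyne is methoxyacetylene: C2 is the inner alkyne carbon and carries the methoxy group through its oxygen, and C7 is the outer one and carries a hydrogen. The second molecule is methanesulfenic acid, in which S1 is a divalent sulfur bearing a methyl group and the hydroxyl oxygen O4, and H4 is the hydroxyl hydrogen. The triple bond C2-C7 drops to a double bond. On this new double bond, C2 now bears the former H4 beside the methoxy group and C7 bears S1 beside its hydrogen, with the methoxy group and the sulfur on opposite sides in the (E) form. S1, a stereogenic centre in the product, is now a sulfoxide sulfur, with O4 drawn doubly bonded to it. 30 reactions that we have computed ourselves make up a card (the numbers of one class's reactions, counted together) of this reaction's class: each is, as drawn, a syn addition of a sulfenic acid to an alkyne over five centres, giving the vinyl sulfoxide; they all pair a terminal alkyne with methanesulfenic acid or another sulfenic acid; the card takes, of each reaction, the path that forms the new stereogenic double bond in the (E) form; their size: 6 to 12 non-hydrogen atoms in all. The level is ωB97M-V/def2-TZVP//B3LYP-D3(BJ)/def2-SVP in the gas phase, the energies are electronic, and a barrier counts from the separated molecules. Eight of ten barriers of the card lie between 10.9 kcal/mol and 16.9 kcal/mol; the median is 14.8 kcal/mol. With each member left out in turn, the median of the others misses its barrier by 1.7 kcal/mol on the mean and comes within two kcal/mol for 60% of them. Made without this reaction, the estimate is 14.7 kcal/mol. This reaction's barrier from the calculation itself is 15.1 kcal/mol. Of the card's barriers eight in ten fill a range, and this one lies inside it. The estimate came out 0.4 kcal/mol too low, a miss smaller than the card's mean error of 1.7 kcal/mol. At the saddle point, for C2-H4 eight of ten of the card's reactions have 1.43 Å to 1.56 Å, the card estimates 1.46 Å, and the calculation gives 1.55 Å; for C7-S1 eight of ten of the card's reactions have 2.31 Å to 2.37 Å, the card estimates 2.33 Å, and the calculation gives 2.41 Å; for O4-H4 eight of ten of the card's reactions have 1.10 Å to 1.17 Å, the card estimates 1.16 Å, and the calculation gives 1.10 Å.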